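`O=C(C(F)(F)F)[C@H:8]1[CH:5]=[CH:7][CH2:1][N:3]=[N:2]1`

Before any number, what sits on the atoms that will react? C8 carries the trifluoroacetyl group and is bonded to N2, C1 is a methylene end bonded to N3, and N3 and N2 are joined by a double bond. The drawn reactant, `O=C([C@H:8]1[CH:5]=[CH:7][CH2:1][N:3]=[N:2]1)C(F)(F)F`, is a six-membered ring. Its carbon-carbon double bond lies between C5 and C7, with C5 bonded to C8 and C7 bonded to C1.

What has to happen to these atoms? C8-N2 and C1-N3 break. C8-C5 and C7-C1 rise to double bonds, C5-C7 drops to a single bond, and N3-N2 rises to a triple bond. The fragments are the diene `C=C/C=C\C(=O)C(F)(F)F` and dinitrogen, `N#N`.

What might one claim from the drawing alone? The forecaster reasoned that loss of dinitrogen would make the step strongly downhill, so the transition state should come early. The forecaster thought that the trifluoroacetyl group should help C8 as its bond to nitrogen loosens, while C1 would have no such help. It expected C8-N2 to change before C1-N3. The forecaster concluded that the path would have a single stage, because the remaining bond should collapse once the other was substantially broken. The forecaster expected the barrier to be set by the cost of breaking two sigma bonds and to be lowered somewhat by the trifluoroacetyl group.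

Each of those claims needs testing, and a test needs agreed terms. What follows is electronic energy at B3LYP-D3(BJ)/def2-SVP in the gas phase wherever nothing else is named, with each barrier counted from the minimum at the reactant end of the path. The bond orders are of Wiberg's kind, in the IAO basis and the charges are IAO charges.

What should be inspected on the way up? The two carbon-nitrogen distances and their bond orders are the quantities to ask about. At 26% of the stretch of the path in which the bonds change the electronic energy at B3LYP-D3(BJ)/def2-SVP in the gas phase is 5.1 kcal/mol above the minimum at the reactant end of the path, with C8-N2 at 1.96 Å (bond order 0.53), C1-N3 at 1.56 Å (0.84).

Where does the summit lie, and how high is it? The transition state comes at 29% of the stretch of the path in which the bonds change. The calculation places it at a 5.2 kcal/mol barrier in electronic energy above the minimum at the reactant end of the path at B3LYP-D3(BJ)/def2-SVP in the gas phase. Beside that stands a 10.4 kcal/mol barrier in electronic energy above the minimum at the reactant end of the path at ωB97M-V/def2-TZVP//B3LYP-D3(BJ)/def2-SVP in the gas phase. For the height: the blind forecast of 27.0 kcal/mol for the barrier in electronic energy above the minimum at the reactant end of the path at B3LYP-D3(BJ)/def2-SVP in the gas phase came out 21.8 kcal/mol too high. As for the place of the summit along the reaction, the blind forecast that the transition state would be early holds: judged by how far the bond changes have come, the transition state is early.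

The two breaking bonds still need separate scrutiny, beginning at the saddle point. At the transition state, C8-N2 is further along than C1-N3. Each bond also has its own mark along the path. C8-N2 reaches half of its change at 31% of the stretch of the path in which the bonds change, and C1-N3 reaches half of its change at 52% of that stretch.

What can be said of their sequence over the whole path? The blind forecast that C8-N2 would change before C1-N3 along the path has the numbers leaning for it: they put C8-N2 ahead, though not by enough on every measure for a firm call.

Is there a resting place on the way down? The forecast that the path would run in one stage holds: the path has a single stage.

One question remains: where do the atoms stand close to the product end? At 97% of the stretch of the path in which the bonds change the electronic energy at B3LYP-D3(BJ)/def2-SVP in the gas phase is 24.3 kcal/mol below the minimum at the reactant end of the path, with C8-N2 at 2.60 Å (bond order 0.04), C1-N3 at 2.41 Å (0.07).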